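Across the step `C[C@H]1C[C@@H]2OC(=O)[C@H](C)[C@H]2CC=C1CC[C:1](C)=[O:5].[RuH:4]<-1<-2<-3<-4<-5<-6([N](S(=O)(c7ccc(cc7)C)=O)CC[NH2:6]6)<-[cH]6[cH]1[cH]2[cH]5[cH]4[cH]63>>C[C@H]1C[C@@H]2OC(=O)[C@H](C)[C@H]2CC=C1CC[C@@H:1](C)[OH:5].[Ru:4]<-1<-2<-3<-4<-56([N](S(c7ccc(cc7)C)(=O)=O)CC[NH:6]6)<-[cH]6[cH]1[cH]5[cH]4[cH]3[cH]26`, by the drawing, C1-H4 and O5-H6 form, and Ru4-H4 and N6-H6 break. The step is the reduction of a carbonyl group by a ruthenium hydride and the amine bound beside it. A full answer begins by reading the drawing. The first partner is a methyl ketone: C1 carries the methyl group and O5, and its side chain ends on a ring alkene fused to a lactone. The second partner is a ruthenium complex in which Ru4 holds H4 and is bonded to N6, the amine nitrogen that holds H6. Both energies and geometries were taken from OrbMol v2, which is a neural network potential. Turning to the metal, the ligands of Ru4 at the start include benzene and a tosylated ethylenediamine. Arrows in the drawing mark ligand atoms that lend electrons to the metal, and neighbouring carbons with arrows are held side-on as one unit. The tosyl group sits on the nitrogen at the far end of the diamine from N6, and both nitrogens are bonded to Ru4, closing a chelate ring. The drawing leaves several matters open. How do the partners lie at the ends of the step? How far has each hydrogen travelled at the top of the barrier? Do the hydrogens cross in one motion, or does the hydride go ahead alone? What does the step cost in energy? The geometry comes first. At the start and at the end the two molecules make up one complex. No bond lengths are given for the start and the end, as too few were checked. The saddle point supplies the distances. Take H4: at the top of the barrier C1-H4 measures 1.23 Å, and Ru4-H4 stands at 1.84 Å at the top of the barrier. Take H6 next: at the top of the barrier O5-H6 reads 1.26 Å, and N6-H6 is 1.23 Å at the top of the barrier. O5-C1 is 1.33 Å at the top of the barrier, and Ru4-N6 stands at 2.09 Å at the top of the barrier. The angle Ru4-H4-C1 measures 152° at the top of the barrier, and the angle N6-H6-O5 is 166° at the top of the barrier. The hydride still bridges metal and carbon at the transition state, nearer to carbon, while the proton is on the move. A stop on the way, at an ion pair in which only the hydride has moved, is not ruled out by this method, and it would mean a second saddle point. Last come the energies. OrbMol v2 was fitted to ωB97M-V/def2-TZVPD; a small network taught at that level on similar steps corrected the electronic energies. Electronic energies contain no zero-point energy, and a hydrogen moves in this step. Values are gas-phase electronic energy, counted from the starting minimum. The step opens with a climb of 19.3 kcal/mol to the saddle point. The barrier is counted from a single arrangement and conformer of the partners, and a lower one is not ruled out. The end lies 3.8 kcal/mol above the start.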